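`CS(=O)(=O)[N:9]=[N+:8]=[N-:3].c1coc([C:1]#[CH:2])c1`

What does exchanging the 2-furyl group on C1 for a 4-bromophenyl group do to the ring-forming step between an azide and a terminal alkyne?

Both reactions share the same azide, `CS(=O)(=O)[N:9]=[N+:8]=[N-:3]`, the same alkyne unit and the same new ring. The azide is a chain of three nitrogens: N9 carries the methylsulfonyl group, N8 stands in the middle with a formal positive charge, and N3 is the terminal nitrogen with a formal negative charge. The alkyne unit is the triple bond C2-C1, where C2 carries a hydrogen and C1 carries the group that varies. The first member is drawn here with its labels: `CS(=O)(=O)[N:9]=[N+:8]=[N-:3].c1coc([C:1]#[CH:2])c1>>CS(=O)(=O)[n:9]1[n:8][n:3][c:1](-c2ccco2)[cH:2]1`. The second member has the alkyne `[CH:2]#[C:1]c1ccc(Br)cc1` in place of the furyl one. In each reaction, two bonds form, N9-C2 and N3-C1, and the five atoms N9, N8, N3, C1 and C2 close a ring.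

The change sits directly on C1, an atom that gains a bond. The furan ring is joined to C1 through the ring carbon next to its oxygen; the benzene ring is joined to C1 at the position opposite its bromine. Three things are open. How high is the barrier with each group? What happens at C1 and its partner C2 at the transition state? Where does each step end?

For the energies, here the level is ωB97M-V/def2-TZVP//B3LYP-D3(BJ)/def2-SVP in the gas phase, energies are told in electronic energy and a barrier is measured from the separated molecules, save where something else is named. In the calculation, from the 2-furyl member to the 4-bromophenyl member the barrier in electronic energy above the separated molecules at ωB97M-V/def2-TZVP//B3LYP-D3(BJ)/def2-SVP in the gas phase goes up by 1.9 kcal/mol, from 19.0 kcal/mol to 20.9 kcal/mol.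

Now the transition states, where by bond order is meant the Wiberg bond order in the IAO basis, by charge the IAO charge, at B3LYP-D3(BJ)/def2-SVP. The group stands on C1. The bond to ask about next is N3-C1, and then its partner N9-C2. How do these two stand against each other in the 2-furyl member? N9-C2 and N3-C1 are about equally far along at the transition state of the 2-furyl member. And in the 4-bromophenyl member? At the transition state of the 4-bromophenyl member, N9-C2 and N3-C1 are about equally far along.

Where on the path do these saddle points lie? Here the calculation places them: the transition state is early in both members. What of the progress of each bond and the charges on the four reacting atoms, with the two members side by side? The two members are about the same in the share of its change in bond order that N9-C2 has made, the share of its change in bond order that N3-C1 has made, the charge on N9, the charge on N3, the charge on C2 and the charge on C1, all at the transition state.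

Now the end of each step. The 2-furyl member comes to a reaction energy for the 2-furyl member of -67.7 kcal/mol in electronic energy between the separate, relaxed molecules of the two sides at ωB97M-V/def2-TZVP//B3LYP-D3(BJ)/def2-SVP in the gas phase. The 4-bromophenyl member comes to a reaction energy for the 4-bromophenyl member of -66.7 kcal/mol in electronic energy between the separate, relaxed molecules of the two sides at ωB97M-V/def2-TZVP//B3LYP-D3(BJ)/def2-SVP in the gas phase.

A second pair of barriers closes the answer: the barrier in electronic energy above the separated molecules at B3LYP-D3(BJ)/def2-SVP in the gas phase for the 4-bromophenyl member, 14.9 kcal/mol, is higher than that for the 2-furyl member, 13.1 kcal/mol.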